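Let us put the pair on the board and read it before we reckon anything. The methyl member is `CC(C)(C)C(=O)[CH:5]=[CH2:3].C[C:1](=[O:2])[O:9][OH:7]>>CC(C)(C)C(=O)[C@@H:5]1[CH2:3][O:7]1.C[C:1]([OH:2])=[O:9]`, and the trifluoromethyl member is `CC(C)(C)C(=O)[CH:5]=[CH2:3].FC(F)(F)[C:1](=[O:2])[O:9][OH:7]>>CC(C)(C)C(=O)[C@@H:5]1[CH2:3][O:7]1.FC(F)(F)[C:1]([OH:2])=[O:9]`. On the alkene we have C3, a methylene end, and C5, which carries the ketone carbonyl with its tert-butyl group. On the peroxy acid, C1 is the carbonyl carbon, bonded to O2 and O9, and O9 is bonded to O7, which bears H7. As drawn, C3-O7, C5-O7 and H7-O2 form, while O7-H7 and O7-O9 break. The one change is the group on C1, methyl in one member and trifluoromethyl in the other. C1 keeps its three neighbours, and the group on it stands two bonds from O2 and from O9, where bonds are made and broken.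

The forecaster reasoned that the ketone would deactivate the alkene and that the reaction would hang on how willing the peroxy acid was to give up O7. The forecaster argued that a trifluoromethyl group on C1 would draw density from the peroxide linkage and weaken O7-O9. That group should also stabilise the carboxylate character developing on O2 and O9 as H7 moved. A methyl group would leave the peroxy acid a comparatively sluggish oxidant. The forecaster concluded that the trifluoromethyl member would have the clearly lower barrier by a pronounced gap.

The level is ωB97M-V/def2-TZVP//B3LYP-D3(BJ)/def2-SVP in the gas phase, the energies are given in electronic energy and a barrier is counted from the separated molecules, unless something else is named. On the order of the two barriers, the blind forecast that the trifluoromethyl member would have the lower barrier holds: the barrier in electronic energy above the separated molecules at ωB97M-V/def2-TZVP//B3LYP-D3(BJ)/def2-SVP in the gas phase for the methyl member, 25.5 kcal/mol, is higher than that for the trifluoromethyl member, 21.0 kcal/mol. The blind forecast of 5.0 kcal/mol for the gap by which the trifluoromethyl member would lie below the other, both barriers taken in electronic energy above the separated molecules at ωB97M-V/def2-TZVP//B3LYP-D3(BJ)/def2-SVP in the gas phase, came out 0.5 kcal/mol too large, which counts as a hit. Across the swap on C1, the barrier in electronic energy above the separated molecules at ωB97M-V/def2-TZVP//B3LYP-D3(BJ)/def2-SVP in the gas phase of the methyl member lies 4.5 kcal/mol above that of the trifluoromethyl member.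

We now go to each transition state and walk the bonds one at a time. For how far a bond has come, the bond orders are of Wiberg's kind, in the IAO basis, at B3LYP-D3(BJ)/def2-SVP. The transition state is early in both members. Beside C1 stand O2 and O9, and the bonds to ask about are O7-O9 and H7-O2, with C5-O7 alongside. The two members are about the same in the share of its change in bond order that C5-O7 has made, the share of its change in bond order that H7-O2 has made and the share of its change in bond order that O7-O9 has made, all at the transition state. Taking two of them member by member, at the transition state of the methyl member, O7-O9 is further along than H7-O2, and at the transition state of the trifluoromethyl member, O7-O9 is further along than H7-O2.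

The bond from O7 to the methylene end comes next. The share of its change in bond order that C3-O7 has made at the transition state of the methyl member, 41%, is larger than that at the transition state of the trifluoromethyl member, 33%. At the transition state of the trifluoromethyl member, C3-O7 and C5-O7 are about equally far along.

How evenly does the whole set of bonds change? The mean share of their change in bond order that the several forming and breaking bonds have made at the transition state of the methyl member, 31%, is larger than that at the transition state of the trifluoromethyl member, 25%, and the synchronicity at the transition state of the trifluoromethyl member, 0.66, is smaller than that at the transition state of the methyl member, 0.78.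

Where does each step end? The reaction energy in electronic energy between the separate, relaxed molecules of the two sides at ωB97M-V/def2-TZVP//B3LYP-D3(BJ)/def2-SVP in the gas phase for the methyl member, -46.9 kcal/mol, is higher than that for the trifluoromethyl member, -50.3 kcal/mol.

Now O7-H7. The share of its change in bond order that O7-H7 has made at the transition state of the methyl member, 16%, is larger than that at the transition state of the trifluoromethyl member, -1%. H7-O2 and O7-H7 are about equally far along at the transition state of the methyl member, and at the transition state of the trifluoromethyl member, O7-H7 is less advanced than H7-O2.

Does the share that O7-H7 has made go along with the barrier in this pair?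

In this pair the lower barrier in electronic energy above the separated molecules at ωB97M-V/def2-TZVP//B3LYP-D3(BJ)/def2-SVP in the gas phase goes with the smaller share of its change in bond order that O7-H7 has made at the transition state.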